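Let us write the step on the board: `C[N:3](C)C.C[CH:2](C)[CH2:4][F:1]>>C[NH+:3](C)C.C[C:2](C)=[CH2:4].[F-:1]`. On the left stand two molecules. N3 carries three methyl groups and no hydrogen. C2 carries two methyl groups, the hydrogen H2 and the methylene carbon C4, and C4 in turn carries F1. On the right N3 holds the former H2 and bears a positive charge, C2 and C4 are joined by a double bond, and F1 stands alone as an anion. The methyl groups on N3 and on C2 take part in none of the drawn changes.

The step drawn here, read from left to right, is an E2 elimination from an alkyl halide with an amine as the base.

Let us go through the changes one at a time. N3-H2 forms. H2-C2 breaks. C4-F1 breaks. C2-C4 rises to a double bond. So one bond forms and two break, and the two that break sit on neighbouring carbons, C2 and C4. H2 is the hydrogen that the base takes and F1 is the leaving group. The transition state in the calculation is anti: H2 and F1 lie on opposite sides of C2-C4.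

We now agree on how to read the path. We take this as our convention: unless the sentence names something else, read every energy as electronic energy at B3LYP-D3(BJ)/ma-def2-SVP (with p functions on hydrogen) in a conductor-like polarizable continuum model of acetonitrile and every barrier as measured from the complex of the two partners; the geometries were optimised in that medium too. And for the bonds, the bond orders are of Wiberg's kind, in the IAO basis and the charges are IAO charges.

We follow three bonds by their labels: N3-H2, H2-C2 and C4-F1. Let us stop on the path and read all three. At 50% of the stretch of the path in which the bonds change, the electronic energy at B3LYP-D3(BJ)/ma-def2-SVP (with p functions on hydrogen) in a conductor-like polarizable continuum model of acetonitrile is 28.7 kcal/mol above the complex of the two partners, with N3-H2 at 1.40 Å (bond order 0.36), H2-C2 at 1.36 Å (0.47), C4-F1 at 1.90 Å (0.38).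

How high does the climb go? In the calculation we find a barrier of 29.0 kcal/mol above the complex of the two partners, in electronic energy at B3LYP-D3(BJ)/ma-def2-SVP (with p functions on hydrogen) in a conductor-like polarizable continuum model of acetonitrile. Beside it stands a barrier of 39.8 kcal/mol above the complex of the two partners, in electronic energy at ωB97M-V/def2-TZVP//B3LYP-D3(BJ)/ma-def2-SVP (with p functions on hydrogen) in a conductor-like polarizable continuum model of acetonitrile.

And where on the path does the transition state lie? 52% of the stretch of the path in which the bonds change lies before the transition state. The three forming and breaking bonds have made 54% of their change in bond order at the transition state, on average: by that measure (under 40% early, over 60% late) it is central; where it lies on the way, in per cent of the stretch, is another measure.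

Do H2-C2 and N3-H2 change together, or one after the other? Along the path H2-C2 and N3-H2 change together. Along the path the bonds change in one stage.

We walk on along the path and look at N3-H2, H2-C2 and C4-F1 once more. At 96% of the stretch of the path in which the bonds change, the electronic energy at B3LYP-D3(BJ)/ma-def2-SVP (with p functions on hydrogen) in a conductor-like polarizable continuum model of acetonitrile is 13.2 kcal/mol above the complex of the two partners, with N3-H2 at 1.05 Å (bond order 0.75), H2-C2 at 1.89 Å (0.07), C4-F1 at 2.47 Å (0.04). From the point at 96% of that stretch the energy has 11.1 kcal/mol yet to fall to the minimum at the product end of the path. The calculation gives a reaction energy that comes to 2.1 kcal/mol between the minima at the two ends of the path, in electronic energy at B3LYP-D3(BJ)/ma-def2-SVP (with p functions on hydrogen) in a conductor-like polarizable continuum model of acetonitrile.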